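`Clc1ccc([C+]([CH:2]=[CH2:6])[CH:1]=[CH2:5])cc1`

The unlabelled cationic carbon carries a para-chlorophenyl ring, and its two other neighbours are C1 and C2. Each of these starts a vinyl group: C5 is the methylene end on C1, and C6 is the methylene end on C2. The step is drawn as `Clc1ccc([C+]([CH:2]=[CH2:6])[CH:1]=[CH2:5])cc1>>Clc1ccc(C2=[CH:1][CH2:5][CH2:6][CH+:2]2)cc1`.

What changes between the two sides? C6-C5 is the new bond, C1-C5 drops to a single bond, and C6-C2 drops to a single bond. The product holds a five-membered ring. Its drawn charge stands on C2, and the aryl-bearing carbon is double-bonded to C1. The step drawn here, read from left to right, is a 4 pi electrocyclic ring closure of a pentadienyl cation.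

What might one foresee from these structures? The forecaster reasoned that the open cation spreads its charge over the aryl ring and both vinyl groups. It reasoned that closing puts the aryl group on the central carbon of an allyl cation. The forecaster expected much of the aryl stabilization to be lost there. That loss should offset part of the gain from the new bond, and it should also raise the barrier. The forecaster expected a moderately exothermic closure over a real barrier, with both numbers smaller in magnitude than for a bare pentadienyl cation.

How high is the climb to the saddle point? Barriers are counted from the reactant at its lowest located minimum; unless something else is named they are given in electronic energy, in the gas phase, at ωB97M-V/def2-TZVP//B3LYP-D3(BJ)/def2-SVP. In the calculation the closure has a barrier in electronic energy above the reactant at its lowest located minimum at ωB97M-V/def2-TZVP//B3LYP-D3(BJ)/def2-SVP in the gas phase that comes to 12.1 kcal/mol. The blind forecast of 17.0 kcal/mol for the barrier in electronic energy above the reactant at its lowest located minimum at ωB97M-V/def2-TZVP//B3LYP-D3(BJ)/def2-SVP in the gas phase lies 4.9 kcal/mol over the calculated value.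

What happens when the bare electronic energy gives way to other kinds of energy? Zero-point energy is the vibrational energy that a molecule keeps even in its lowest state. With it included, the closure shows a barrier in electronic energy with zero-point energy above the reactant at its lowest located minimum at ωB97M-V/def2-TZVP//B3LYP-D3(BJ)/def2-SVP in the gas phase that comes to 11.4 kcal/mol.

In enthalpy the closure shows a barrier in enthalpy above the reactant at its lowest located minimum at ωB97M-V/def2-TZVP//B3LYP-D3(BJ)/def2-SVP in the gas phase that comes to 10.8 kcal/mol.

As a free energy the climb stands at a barrier in free energy (harmonic, 1 atm) above the reactant at its lowest located minimum at ωB97M-V/def2-TZVP//B3LYP-D3(BJ)/def2-SVP in the gas phase that comes to 12.0 kcal/mol. With the low modes treated apart, the computed climb is a barrier in free energy (low modes after Grimme, 1 atm) above the reactant at its lowest located minimum at ωB97M-V/def2-TZVP//B3LYP-D3(BJ)/def2-SVP in the gas phase that comes to 12.0 kcal/mol.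

The other standard state brings a barrier in free energy (harmonic, 1 M) above the reactant at its lowest located minimum at ωB97M-V/def2-TZVP//B3LYP-D3(BJ)/def2-SVP in the gas phase that comes to 12.0 kcal/mol. Its low-mode partner is a barrier in free energy (low modes after Grimme, 1 M) above the reactant at its lowest located minimum at ωB97M-V/def2-TZVP//B3LYP-D3(BJ)/def2-SVP in the gas phase that comes to 12.0 kcal/mol.

What do other levels make of the same geometries? Keeping the structures of the saddle point and of the minima on both sides as B3LYP-D3(BJ)/def2-SVP gave them, the barrier in electronic energy above the reactant at its lowest located minimum in the gas phase is 15.1 kcal/mol at B3LYP-D3(BJ)/def2-SVP, 14.9 kcal/mol at B3LYP/6-31G(d), 14.8 kcal/mol at B3LYP-D3(BJ)/6-31G(d), 13.1 kcal/mol at ωB97X-D/def2-TZVP and 12.1 kcal/mol at ωB97M-V/def2-TZVP.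

Where does the step lead? The path ends with a reaction energy of -12.8 kcal/mol in electronic energy between the minima at the two ends of the path at ωB97M-V/def2-TZVP//B3LYP-D3(BJ)/def2-SVP in the gas phase. The step has a reaction energy of -12.7 kcal/mol in electronic energy between the separate, relaxed molecules of the two sides at ωB97M-V/def2-TZVP//B3LYP-D3(BJ)/def2-SVP in the gas phase. The blind forecast of -10.0 kcal/mol for the reaction energy in electronic energy between the separate, relaxed molecules of the two sides at ωB97M-V/def2-TZVP//B3LYP-D3(BJ)/def2-SVP in the gas phase lies 2.7 kcal/mol over the calculated value.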